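`O=[N+]([O-])c1ccc(-[n:3]2[c:2](=O)[o:8][c:4](-c3ccccc3)[n:9]2)cc1`

Notes to self, structures before numbers. Groups first: N3 carries a phenyl ring with a nitro group para to it, C4 carries an unsubstituted phenyl ring, and C2 carries a carbonyl oxygen outside the ring. The ring itself is five-membered and runs N3, C2, O8, C4, N9, with N9 and N3 as neighbours. The step as drawn: `O=[N+]([O-])c1ccc(-[n:3]2[c:2](=O)[o:8][c:4](-c3ccccc3)[n:9]2)cc1>>O=[C:2]=[O:8].O=[N+]([O-])c1ccc([N-:3][N+:9]#[C:4]c2ccccc2)cc1`

Reading left to right, the ring opens and one molecule becomes two. Two ring bonds have to break for that, C4-O8 and N3-C2. C2 leaves with O8 and with its carbonyl oxygen, and those three atoms are carbon dioxide, in which C2-O8 rises to a double bond. What stays behind is an open chain of N3, N9 and C4, with the nitrophenyl group still on N3 and the phenyl group still on C4. As drawn, N3 bears a formal minus charge, N9 bears a formal plus charge, and C4-N9 is a triple bond: this chain is a nitrile imine. No hydrogen moves, and the nitro group and both phenyl rings look the same on each side of the arrow. Read from right to left, this is a three-atom chain adding across one carbon-oxygen double bond of carbon dioxide; read as written, it is the reverse of that addition.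

Each number in a solvent rests on single points at the gas-phase geometries, in electronic energy at B3LYP-D3(BJ)/def2-SVP, and is set against the gas phase; the barrier is counted from the minimum at the reactant end of the path; up to 0.5 kcal/mol counts as about the same. In the calculation, the ring opening faces a barrier of 52.3 kcal/mol in the gas phase. Acetonitrile lowers the barrier by 3.1 kcal/mol in the conductor-like model and lowers it by 2.6 kcal/mol in SMD. Toluene lowers the barrier by 1.6 kcal/mol in the conductor-like model and lowers it by 1.3 kcal/mol in SMD. Of the two solvents in the conductor-like model, acetonitrile gives the lower barrier, by 1.5 kcal/mol. Charges are IAO charges. The labelled atoms are the five ring atoms as drawn, N3, C2, O8, C4 and N9: C4-O8 and N3-C2 break, C2-O8 rises to a double bond, and C4-N9 ends as the triple bond of the nitrile imine. At the transition state the labelled atoms bear about as much charge, signs aside, as at the reactant end of the path. Take 100 steps computed alike whose labelled atoms bear about as much charge, signs aside, at the transition state: acetonitrile in the conductor-like model lowers the barrier in 46 of them, leaves it about the same in 36 and raises it in 18; this step is among the 46 with the lower barrier; in SMD acetonitrile lowers this step's barrier.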